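The bonds to make and to break can be read straight off the drawing: `c1cncc([C:2](COC/[CH:1]=[CH:6]/[CH:5]=[CH2:3])=[CH2:8])c1>>c1cncc([C@:2]23COC[C@H:1]2[CH:6]=[CH:5][CH2:3][CH2:8]3)c1`. Two new bonds form, C3-C8 and C1-C2. Nothing leaves the molecule and no single bond of the starting material is cut; what gives way are double bonds. C3-C5 drops to a single bond, C6-C1 drops to a single bond and C8-C2 drops to a single bond, while C5-C6 rises to a double bond.

Now look at what carries those bonds. C1, C6, C5 and C3 form a four-carbon chain with two double bonds, a diene that ends in a methylene end at C3. C2 and C8 make up the third carbon-carbon double bond: C8 is a methylene end, and C2 carries the pyridine ring, joined at the ring carbon two atoms along from the nitrogen. A three-atom link of carbon, oxygen and carbon runs from C1 to C2, so diene and alkene belong to one molecule. This is an intramolecular Diels-Alder reaction.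

The drawn product shows what the pairing builds. C1-C2 closes a five-membered ring of C1, C2, the two methylene groups of the link and the oxygen. C3-C8 closes a six-membered carbon ring of C1, C6, C5, C3, C8 and C2. The two rings share C1-C2, and C2 ends up as a carbon with four carbon neighbours, one of them in the pyridine ring. The pyridine ring itself keeps all its bonds as drawn. One carbon-carbon double bond stays outside it, C5-C6, inside the new six-membered ring.

How high is the pass between the open chain and this bicycle?

No structure was relaxed in a solvent: each number there rests on single points at the gas-phase geometries and is set against the gas phase; energies are electronic, at B3LYP-D3(BJ)/def2-SVP, the barrier counted from the minimum at the reactant end of the path; 0.5 kcal/mol or less counts as about the same. In the calculation the ring closure has a barrier of 17.9 kcal/mol in the gas phase. In acetonitrile the conductor-like model raises the barrier by 0.3 kcal/mol and SMD lowers it by 0.1 kcal/mol: both count as about the same as in the gas phase. In toluene the conductor-like model raises the barrier by 0.2 kcal/mol and SMD lowers it by 0.3 kcal/mol: both count as about the same as in the gas phase. Acetonitrile and toluene leave the barrier about where the other does, 0.1 kcal/mol apart, both in the conductor-like model. Charges are IAO charges. The labelled atoms are the six carbons C1, C2, C3, C5, C6 and C8, the four of the diene and the two of the alkene, and at them C3-C8 and C1-C2 form, C5-C6 rises to a double bond, and C3-C5, C6-C1 and C8-C2 drop to single bonds. Signs aside, the labelled atoms bear about as much charge at the transition state as at the reactant end of the path. In every 100 steps computed alike whose labelled atoms bear about as much charge, signs aside, at the transition state, acetonitrile in the conductor-like model lowers the barrier in 46, raises it in 18 and leaves it about the same in 36: this step belongs to the 36 with about the same barrier; in SMD acetonitrile leaves this step's barrier about the same.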